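At the reactant end of the path, before any bond has started to change, two molecules stand intact: `O=c1ccc(-c2ccccc2)co1` and `C#CBr`. Their labelled atoms are carried through the step as `O=c1o[cH:2][c:6](-c2ccccc2)[cH:1][cH:7]1.Br[C:5]#[CH:9]>>O=C1O[C@@H:2]2[C:6](c3ccccc3)=[CH:1][C@H:7]1[C:5](Br)=[CH:9]2`. As drawn, from left to right, this step is a Diels-Alder reaction of a 2-pyrone with an alkyne.

The pyrone is a six-membered ring of five carbons and one oxygen. Its carbonyl carbon is bonded to the ring oxygen on one side and to C7 on the other, and from the ring oxygen the ring runs on through C2, C6, C1 and C7. Written with localised bonds, C6-C2 and C7-C1 are the two double bonds of the ring, and C1-C6 is the single bond between them. The four-carbon unit therefore ends at C2 and C7, and each of these two atoms carries one hydrogen. C2 is bonded to the ring oxygen and to C6, which bears the phenyl group. C7 is bonded to the carbonyl carbon and to C1, which bears only a hydrogen. In the alkyne, C5 bears the bromine, C9 bears a hydrogen, and C5-C9 is the triple bond.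

The labels pair the ends in one particular way. C7, next to the carbonyl carbon, meets C5, the carbon with the bromine. C2, next to the ring oxygen and the phenyl-bearing C6, meets C9, the carbon with the hydrogen. Two bonds form, C7-C5 and C2-C9, and none breaks. Four bonds change order: C6-C2 drops to a single bond, C7-C1 drops to a single bond, C1-C6 rises to a double bond, and C5-C9 drops to a double bond.

In the product, C2 and C7 are saturated carbons, each with one hydrogen, and three bridges join them. One bridge is C6 and C1, now doubly bonded, with the phenyl group on C6. The second is C5 and C9, also doubly bonded, with the bromine on C5. The third is the ring oxygen and the carbonyl carbon, whose ester link keeps its drawn bonds. The atoms C2, C6, C1, C7, C5 and C9 make up a new six-membered ring.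

How far a bond has come means the share that it has made of its change in Wiberg bond order between the path's two ends; energies are electronic, at B3LYP-D3(BJ)/def2-SVP, in the gas phase, counted from the complex of the two partners. The step has a barrier of 24.3 kcal/mol and a reaction energy of -38.4 kcal/mol. At the saddle point C7-C5 measures 2.41 Å (bond order 0.25) and C2-C9 measures 2.16 Å (bond order 0.36). The 234 steps of its class, computed alike, have a median of 33% for how far the two forming bonds have come at the saddle point, and eight of ten lie between 31% and 35%; here it is 30% on the mean: this step lies at the lower edge of that span, within a point of its end. Cut in two at their median reaction energy, -32.0 kcal/mol, these steps part so: the more downhill half has its saddle points at a median of 32%, the other half at 34%: in this class the bonds have come less far at the saddle points of the more downhill steps; this step is of the more downhill half. From class to class: of the 159 classes computed alike, the third whose median reaction energies are the most downhill (-108.0 kcal/mol to -34.6 kcal/mol) has its classes' saddle points at a median of 26%, the middle third 39%, the third at the uphill end (-9.5 kcal/mol to +38.3 kcal/mol) 51%; this step's class, at -32.0 kcal/mol, is of the middle third; for related steps textbooks know this direction, the more downhill the earlier the saddle point, as the Hammond postulate. Eight of ten or more of the steps of this step's class keep within 2 points of its median; allow for as much on a next step of the class; less far the more downhill that next step is.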